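`C/[N:9]=[CH:2]/O.C[CH2:1][CH2:6][NH2:4]`

Today, class, start with a ring of six atoms: C1, C2, N9, H4, N4 and C6, joined round in that sequence and closed from C6 back to C1. Keep that ring in view while you read the reaction as drawn: `C/[N:9]=[CH:2]/O.C[CH2:1][CH2:6][NH2:4]>>[NH:4]=[CH2:6].C[NH:9][CH:2](O)[CH2:1]C`.

What do you have on the left? Two molecules. In `C/[N:9]=[CH:2]/O`, N9 carries a methyl group and is doubly bonded to C2, and C2 carries a hydroxyl group. In `C[CH2:1][CH2:6][NH2:4]`, N4 is an amino nitrogen holding H4. It sits on C6, and C6 holds an ethyl group through C1.

And on the right? N4 and C6 now stand alone as `[CH2:6]=[NH:4]`, with a double bond between them. Everything else sits in `C[CH2:1][CH:2](O)[NH:9]C`, where C2 carries the hydroxyl group, the ethyl group through C1, and N9, which has gained H4 and kept its methyl group.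

So what has to change? Go round the ring and count. Two bonds form, C1-C2 and H4-N9. Two bonds break, C6-C1 and N4-H4. C6-N4 rises to a double bond, and C2-N9 drops to a single bond. In plain words, the hydrogen H4 passes from N4 to N9, and the ethyl group passes from C6 to C2.

That leaves you with three questions. Where on the path does the transition state lie? How high is it? And do these bonds change together or one after the other?

You need two conventions before we walk the path. Barriers are counted from the complex of the two partners; unless something else is named they are given in electronic energy, in the gas phase, at B3LYP-D3(BJ)/def2-SVP. Also, the bond orders are of Wiberg's kind, in the IAO basis.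

Now take the reaction from its reactant end, and begin with the position of the saddle point. The transition state lies at 47% of the stretch of the path in which the bonds change, and judged by how far the bond changes have come, the transition state is central.

There are four distances round the ring to watch here: the two bonds at H4 and the two bonds at C1. In the calculation, at 47% of the stretch of the path in which the bonds change the electronic energy at B3LYP-D3(BJ)/def2-SVP in the gas phase is 89.7 kcal/mol above the complex of the two partners, with C1-C2 at 2.41 Å (bond order 0.31), H4-N9 at 1.14 Å (0.59), C6-C1 at 2.26 Å (0.40), N4-H4 at 1.46 Å (0.30).

How high is that point? The calculation gives a barrier of 89.7 kcal/mol in electronic energy above the complex of the two partners at B3LYP-D3(BJ)/def2-SVP in the gas phase. Right beside it stands a barrier of 94.8 kcal/mol in electronic energy above the complex of the two partners at ωB97M-V/def2-TZVP//B3LYP-D3(BJ)/def2-SVP in the gas phase.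

On to the sequence of events. How many stages do you see? The path runs in one stage.

What about the two bonds at the travelling hydrogen? Along the path N4-H4 and H4-N9 change together, and at the transition state, N4-H4 and H4-N9 are about equally far along.

And the two bonds at the travelling carbon? C6-C1 is half changed at 42% of the stretch of the path in which the bonds change, and C1-C2 is half changed at 58% of that stretch. C6-C1 is further along than C1-C2 at the transition state.

Now walk on past the saddle point and read the same four distances once more, at the close of the stretch. On the computed path, at 100% of the stretch of the path in which the bonds change the electronic energy at B3LYP-D3(BJ)/def2-SVP in the gas phase is 54.2 kcal/mol above the complex of the two partners, with C1-C2 at 1.78 Å (bond order 0.87), H4-N9 at 1.03 Å (0.83), C6-C1 at 2.65 Å (0.02), N4-H4 at 1.83 Å (0.08).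

The point at 100% of that stretch is not the path's end: its energy stands 32.0 kcal/mol above the minimum at the product end of the path. For the whole step there is a reaction energy in electronic energy between the minima at the two ends of the path at B3LYP-D3(BJ)/def2-SVP in the gas phase that comes to 22.2 kcal/mol.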